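`O=C1C=C/C(=C/[C@H](COC(=O)c2ccccc2)[OH:7])O1.Cn1cc[n+:6]([C:5](C)=O)c1.CC(C)C(=O)[O-:1]`

The forecaster thought at once of the acetyl carbon C5 in this step: `O=C1C=C/C(=C/[C@H](COC(=O)c2ccccc2)[OH:7])O1.Cn1cc[n+:6]([C:5](C)=O)c1.CC(C)C(=O)[O-:1]>>C[C:5](=O)[O:7][C@H](/C=C1/C=CC(=O)O1)COC(=O)c1ccccc1.CC(C)C(=O)[OH:1].Cn1cc[n:6]c1`. The forecaster had the drawings, the changing bonds, the method and the questions, and no number. What happens here is an acyl transfer from an acyl imidazolium ion to an alcohol, with a carboxylate taking the proton.

The substrate carries a hydroxyl group, with H7 on O7. The acetyl methylimidazolium has C5 bonded to N6 of a ring with a formal positive charge, and the isobutyrate has its negative charge on O1. On the product side, O7 is bonded to C5 in an acetate ester, the former H7 sits on O1 in the neutral acid, and N6 is a bare ring nitrogen in neutral methylimidazole. O7-C5 forms, H7-O1 forms, C5-N6 breaks and O7-H7 breaks.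

The forecaster reasoned that C5 should be very electrophilic with N6 cationic and a poor donor, and that the leaving group should be excellent. It reasoned that the neighbouring benzoyloxymethyl and butenolide groups should deactivate the alcohol somewhat. They should also make its proton more acidic, which should help the isobutyrate remove it. The forecaster argued that charge separation in the gas phase should add no penalty, because the ion pair should be neutralised by the shift of the proton and acyl group. It judged that electrostatic attraction should strongly stabilise the partners before reaction, and that this should offset part of the intrinsic reactivity.

The forecaster expected the new O7-C5 bond to be well developed but long at the transition state, because a reactive acyl cation equivalent should give a fairly early attack. The forecaster reasoned that the carboxylate should be a much stronger base in the gas phase than the alcohol oxygen would become, and that the proton should be substantially shared. It expected O7-H7 to be clearly stretched, because the transfer should be coupled to the rising positive charge on O7.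

Now to the calculation. A neural network potential named OrbMol v2 supplied both energies and geometries. The potential aims to copy ωB97M-V with def2-TZVPD. Electronic energies were corrected by a small network taught on like steps at the potential's target DFT level. Counting starts at the starting minimum, with gas-phase electronic energy; at the start of the path the molecules lie together as one complex.

The balance of the step is an energy of reaction of -11.1 kcal/mol from start to end of the path, where the products remain together as one complex. How high is the climb? The calculation yields a 15.1 kcal/mol barrier. The blind guess of 11.0 kcal/mol for the barrier was 4.1 kcal/mol too low. The barrier is counted from a single arrangement and conformer of the partners, and a lower one may exist.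

Next come the bonds themselves. Wiberg bond orders were taken from GFN2-xTB. The finished ester link gives the reference, O7-C5 at 1.35 Å at the end of the path, and beside it stands O7-C5 at 1.98 Å at the saddle. The forecast of 1.75 Å for O7-C5 ended up 0.23 Å too short. The same contact appears as O7-C5 with a bond order of 0.31.

At the leaving group, the computed structures have a C5-N6 separation of 1.44 Å at the path's start and C5-N6 at 1.51 Å in the transition structure. The matching figure for that link is C5-N6 with a bond order of 0.84.

On the carboxylate side, the proton's new partner shows H7-O1 of length 0.98 Å at the product end of the path and H7-O1 at 1.19 Å at the saddle point. Its bonding appears as H7-O1 with a bond order of 0.44.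

That leaves the hydroxyl group of the substrate, which the calculation describes with O7-H7 with a bond order of 0.39. Its lengths are O7-H7 at 1.01 Å at the path's start and O7-H7 at 1.22 Å in the transition structure. The forecast of 1.20 Å for O7-H7 came out 0.02 Å too short. Zero-point energy is not part of the electronic energies, and a hydrogen moves in this step. The drawing leaves out a hydrogen bond from the former H7 to N6, present at the end. The path ends with the imidazole off the carbon, and a shallow adduct in between cannot be ruled out at the reference level.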